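`Cc1ccc([C@@H:7]([CH2:6][CH:9]=[CH2:1])[CH:4]=[CH2:5])cc1`

C7 carries one hydrogen and the aryl ring, a benzene ring with a methyl group para to the point of attachment. Next to C7 sit the two arms that react. C4 is a vinyl carbon bonded directly to C7, with C5 as its methylene end. C6 is the methylene that links C7 to the double bond between C9 and C1, with C1 as the other methylene end.

The step as drawn: `Cc1ccc([C@@H:7]([CH2:6][CH:9]=[CH2:1])[CH:4]=[CH2:5])cc1>>Cc1ccc(/[CH:7]=[CH:4]/[CH2:5][CH2:1][CH:9]=[CH2:6])cc1`

As drawn, from left to right, this step is a Cope rearrangement.

Reading the two sides against each other, C1-C5 forms and C6-C7 breaks. C9-C6 rises to a double bond and C7-C4 rises to a double bond, while C1-C9 drops to a single bond and C4-C5 drops to a single bond. On the right, C7 is part of a double bond attached to the aryl ring.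

From these structures one would expect a single cyclic transition state and no intermediate, so the path should run in one stage. The forecaster reasoned that C7 would take on allyl-radical-like character as C6-C7 loosened. The aryl group should stabilize that delocalized transition state. The gain in conjugation on the product side should pull the barrier down as well. The forecaster expected the barrier to lie below that of the unsubstituted parent. The aryl group should also push the transition state toward the dissociative side. The forecaster concluded that C6-C7 would change before C1-C5. The transition state should still lie roughly midway in bond order, so the forecaster judged it central.

Conventions for the rest of these notes: energies are given in electronic energy at B3LYP-D3(BJ)/def2-SVP in the gas phase and a barrier is counted from the minimum at the reactant end of the path, unless something else is named. Also, the bond orders are of Wiberg's kind, in the IAO basis and the charges are IAO charges.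

The two bonds to watch along the path are C1-C5 and C6-C7. In the calculation, at 24% of the stretch of the path in which the bonds change, the electronic energy at B3LYP-D3(BJ)/def2-SVP in the gas phase is 19.4 kcal/mol above the minimum at the reactant end of the path, with C1-C5 at 2.44 Å (bond order 0.13), C6-C7 at 1.83 Å (0.76).

Where does the transition state lie? 49% of the stretch of the path in which the bonds change lies before the transition state. The blind forecast that the transition state would be central holds: judged by how far the bond changes have come at the transition state, 47% on average (under 40% early, over 60% late), the transition state is central; the per cent of the stretch says where it lies on the way, which is another measure.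

How high does the transition state stand? One figure is a barrier that comes to 34.9 kcal/mol above the minimum at the reactant end of the path, in electronic energy at ωB97M-V/def2-TZVP//B3LYP-D3(BJ)/def2-SVP in the gas phase. The figure for the path's own level is a barrier that comes to 27.4 kcal/mol above the minimum at the reactant end of the path, in electronic energy at B3LYP-D3(BJ)/def2-SVP in the gas phase. The blind forecast of 29.0 kcal/mol for the barrier in electronic energy above the minimum at the reactant end of the path at B3LYP-D3(BJ)/def2-SVP in the gas phase proved 1.6 kcal/mol too high, which counts as a hit.

Do C6-C7 and C1-C5 change together or one after the other? C6-C7 has made half of its change by 46% of the stretch of the path in which the bonds change, and C1-C5 has made half of its change by 56% of that stretch. The blind forecast that C6-C7 would change before C1-C5 along the path has the numbers leaning in its favour: they put C6-C7 ahead, though not by enough on every measure for a firm call.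

For the overall course of the reaction, the forecast that the path would run in one stage holds: the path runs in one stage.

Back at C1-C5 and C6-C7, at 74% of the stretch of the path in which the bonds change, the electronic energy at B3LYP-D3(BJ)/def2-SVP in the gas phase is 18.9 kcal/mol above the minimum at the reactant end of the path, with C1-C5 at 1.90 Å (bond order 0.75), C6-C7 at 2.35 Å (0.16).

The path goes on beyond the point at 74% of that stretch: the energy there is still 25.1 kcal/mol above the minimum at the product end of the path. The step has a reaction energy that comes to -6.2 kcal/mol between the minima at the two ends of the path, in electronic energy at B3LYP-D3(BJ)/def2-SVP in the gas phase.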